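What does this step's barrier come to in two kinds of calculation, and what do I allow for on a next step of its kind? Let us start from what sits at the reacting atoms in the step as drawn, `O=C1C[NH:5][CH2:7][C@@H]1O>>O=C1C[NH2+:5][CH-:7][C@@H]1O`. In this step, as in every member of its class, a hydrogen-nitrogen bond forms and a carbon-hydrogen bond breaks; the members are steps that start from one molecule, all from two public data sets and recomputed here. Of a structure only the changing bonds, and which of them have an atom in common, decide on membership; 9 non-hydrogen atoms is the largest member's size. The reactant `O=C1C[NH:5][CH2:7][C@@H]1O` is a five-membered ring of one nitrogen and four carbons. One of the carbons is a ketone carbon, and another carries a hydroxyl group and one hydrogen. N5 is a secondary amine nitrogen with one hydrogen of its own, and a methylene carbon stands on each side of it in the ring. C7 is one of these two methylene carbons: it holds H7 and a further hydrogen, and its other ring neighbour is the carbon with the hydroxyl group. The other methylene carbon links N5 to the ketone carbon. C7 and N5 are bonded to each other, so H7 passes between neighbouring atoms. N5-H7 is the new bond, and C7-H7 breaks. In the product `O=C1C[NH2+:5][CH-:7][C@@H]1O`, N5 bears two hydrogens and a formal positive charge, while C7 bears one hydrogen and a formal negative charge. On geometries from B3LYP-D3(BJ)/def2-SVP throughout: electronic energies in the gas phase, with barriers from the minimum at the reactant end of the path. This step's barrier is 76.9 kcal/mol at B3LYP/def2-SVP and 76.6 kcal/mol at B3LYP-D3(BJ)/def2-SVP: it moves by -0.3 kcal/mol. In its class, 223 steps computed alike, the same change comes to -0.2 kcal/mol in the median and to between -0.6 kcal/mol and +0.2 kcal/mol in eight of ten: this step lies inside that span. A small median move, -0.2 kcal/mol: the allowance is what to mind; for a next step computed alike expect the barrier at B3LYP-D3(BJ)/def2-SVP within 0.4 kcal/mol of its barrier at B3LYP/def2-SVP plus the class's median: it held in eight of ten or more of these steps. If nothing is added, this step's barrier at B3LYP/def2-SVP is 0.3 kcal/mol off the one at B3LYP-D3(BJ)/def2-SVP; once the median is added the distance is 0.1 kcal/mol (the sum: 76.7 kcal/mol): within the allowance. This step is itself among the 223 steps counted.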